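The bonds you have to make in `C[CH:7]=[N+:4]=[N-:9].CCC[C:5]#[N:1]>>CCC[C:5]1=[N:1][N:9]=[N:4][C@@H:7]1C` are C7-C5 and N9-N1. Look also at what happens to the bonds already drawn: C7-N4 drops to a single bond, and C5-N1, drawn triple on the left, ends as a double bond on the right. Walk round the ring of `CCC[C:5]1=[N:1][N:9]=[N:4][C@@H:7]1C` and you pass five atoms: C5, N1, N9, N4 and C7. The step drawn here, read from left to right, is a 1,3-dipolar cycloaddition of a diazo compound to a nitrile.

Now, how high is the barrier of this step? You can quote several correct numbers for one and the same saddle point. Which kind of energy do you mean, and where does your count begin?

We need a convention first: what follows is electronic energy at ωB97M-V/def2-TZVP on geometries from B3LYP-D3(BJ)/def2-SVP in the gas phase wherever nothing else is named, with each barrier counted from the separated molecules. Our starting value is a barrier in electronic energy above the separated molecules at ωB97M-V/def2-TZVP//B3LYP-D3(BJ)/def2-SVP in the gas phase that comes to 20.8 kcal/mol. What do you get when zero-point energy comes in? The calculation gives a barrier in electronic energy with zero-point energy above the separated molecules at ωB97M-V/def2-TZVP//B3LYP-D3(BJ)/def2-SVP in the gas phase that comes to 22.0 kcal/mol.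

Enthalpy is the next rung of the ladder. The enthalpy of activation is the enthalpy of the transition state minus that of the reactants, at a given temperature and constant pressure. For this step you have a barrier in enthalpy above the separated molecules at ωB97M-V/def2-TZVP//B3LYP-D3(BJ)/def2-SVP in the gas phase that comes to 21.3 kcal/mol.

And free energy? Here you meet a barrier in free energy (harmonic, 1 atm) above the separated molecules at ωB97M-V/def2-TZVP//B3LYP-D3(BJ)/def2-SVP in the gas phase that comes to 34.4 kcal/mol. Treat the low modes after Grimme and you arrive at a barrier in free energy (low modes after Grimme, 1 atm) above the separated molecules at ωB97M-V/def2-TZVP//B3LYP-D3(BJ)/def2-SVP in the gas phase that comes to 34.8 kcal/mol. What about the standard state? Move to the other one and you have a barrier in free energy (harmonic, 1 M) above the separated molecules at ωB97M-V/def2-TZVP//B3LYP-D3(BJ)/def2-SVP in the gas phase that comes to 32.5 kcal/mol. Bring back the Grimme treatment and you find a barrier in free energy (low modes after Grimme, 1 M) above the separated molecules at ωB97M-V/def2-TZVP//B3LYP-D3(BJ)/def2-SVP in the gas phase that comes to 32.9 kcal/mol.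

One question remains: from where do you count? Two partners can first form a complex, and that minimum is a zero of its own. That zero gives you a barrier in electronic energy above the complex of the two partners at ωB97M-V/def2-TZVP//B3LYP-D3(BJ)/def2-SVP in the gas phase that comes to 25.3 kcal/mol. Change the kind of energy once more and you find a barrier in free energy (low modes after Grimme, 1 M) above the complex of the two partners at ωB97M-V/def2-TZVP//B3LYP-D3(BJ)/def2-SVP in the gas phase that comes to 27.6 kcal/mol. How far apart do the two zeros lie? Counted from the complex of the two partners the barrier in electronic energy at B3LYP-D3(BJ)/def2-SVP in the gas phase is 6.5 kcal/mol higher than counted from the separated molecules. Keep basis-set superposition in mind: with a double-zeta basis, partners that sit close use each other's basis functions, so the complex and the saddle point both come out a few kcal/mol too low relative to the separated molecules.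

Where does the step lead? The path shows a -6.0 kcal/mol reaction energy in electronic energy between the minima at the two ends of the path at B3LYP-D3(BJ)/def2-SVP in the gas phase. It also shows a -11.8 kcal/mol reaction energy in electronic energy between the minima at the two ends of the path at ωB97M-V/def2-TZVP//B3LYP-D3(BJ)/def2-SVP in the gas phase.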